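How much of the two new bonds exists by the time these two molecules reach their saddle point? The drawing to start from is `COC[C:3]#[N+:8][S-:2].[CH2:4]=[O:7]>>COC[C:3]1=[N:8][S:2][CH2:4][O:7]1`. The step drawn here, read from left to right, is a 1,3-dipolar cycloaddition of a nitrile sulfide to a carbonyl group. Partner A is `COC[C:3]#[N+:8][S-:2]`, which bears S2, C3 and N8, and partner B is `[CH2:4]=[O:7]`, which bears C4 and O7.

In partner A, C3 is triply bonded to N8, and N8 is joined to S2, with a formal positive charge on N8 and a formal negative charge on S2. C3 also bears a methoxymethyl group. Partner B carries two hydrogens on C4, and C4 is doubly bonded to O7. Two bonds form, C3-O7 and S2-C4. O7-C4 drops to a single bond, and C3-N8 is drawn as a double bond at the far end of the reaction. The product `COCC1=NSCO1` holds a five-membered ring.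

What has to be known next is the geometry. How long are the two forming bonds at the saddle point? The optimised structure has 2.00 Å for C3-O7 and 2.49 Å for S2-C4 at the transition state. Beside these stand C3-O7 at 1.37 Å at the product end of the path and S2-C4 at 1.86 Å. Is this structure a saddle point at all? It has a single imaginary frequency of 355i cm-1. Which bonds stretch in that mode? C3-O7 makes up 73% of the stretching of the two forming bonds in the imaginary mode, and S2-C4 makes up 27% of the stretching of the two forming bonds in the imaginary mode.

Length is one measure of a bond, and bond order is another. By bond order is meant the Wiberg bond order in the IAO basis, by charge the IAO charge, at B3LYP-D3(BJ)/def2-SVP. The calculation finds a C3-O7 bond order of 0.28 at the transition state and an S2-C4 bond order of 0.42. The old multiple bonds stand at a C3-N8 bond order of 2.25 and an O7-C4 bond order of 1.55. How far has each new bond come? C3-O7 has covered 27% of the way to its product bond order, and S2-C4 has covered 40% of the way to its product bond order. The two forming bonds have made 33% of their change in bond order on average. Where, then, does this structure lie between the two ends? This is an early transition state.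

Which partner gives electrons on the way there? Partner A has given up 0.18 e of charge at the transition state, and partner B has taken up 0.18 e of charge at the transition state. The sulfur end of partner A shows S2 with a charge of -0.10 e at the reactant end of the path and S2 with a charge of 0.03 e at the transition state. What do the frontier orbitals say about that direction? The gap from the HOMO of partner A to the LUMO of partner B at B3LYP-D3(BJ)/def2-SVP, 4.7 eV, is smaller than the gap from the HOMO of partner B to the LUMO of partner A at B3LYP-D3(BJ)/def2-SVP, 6.6 eV.

How high is the barrier? Here the level is ωB97M-V/def2-TZVP//B3LYP-D3(BJ)/def2-SVP in the gas phase, energies are told in electronic energy and a barrier is measured from the complex of the two partners, save where something else is named. The computed climb is a barrier of 8.5 kcal/mol in electronic energy above the complex of the two partners at ωB97M-V/def2-TZVP//B3LYP-D3(BJ)/def2-SVP in the gas phase. What does it cost to bend each partner into shape? Partner A carries an electronic distortion energy of partner A of 18.1 kcal/mol at B3LYP-D3(BJ)/def2-SVP in the gas phase. Partner B carries an electronic distortion energy of partner B of 5.7 kcal/mol at B3LYP-D3(BJ)/def2-SVP in the gas phase. Against these stands an electronic interaction energy of -25.9 kcal/mol between the two distorted partners at the transition state at B3LYP-D3(BJ)/def2-SVP in the gas phase.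

Does anything interrupt the path between the two ends? The path has a single stage. Where does the step end? It ends with a reaction energy of -36.5 kcal/mol in electronic energy between the minima at the two ends of the path at ωB97M-V/def2-TZVP//B3LYP-D3(BJ)/def2-SVP in the gas phase.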